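On seeing the structures, the forecaster thought of a hydrogen shift squeezed into a small ring of reacting atoms. What do the drawings themselves allow? The reactant is `O=[C:1]=[N:9][CH:3]1C=N1` and the product is `O=[CH:1]/[N:9]=[c:3]1/cn1`. In the reactant H3 is bonded to C3, a carbon of the three-membered ring, and N9 stands between C3 and C1. In the product the former H3 is bonded to C1. The C3-H3 bond breaks and the C1-H3 bond forms. The reacting atoms C1, N9, C3 and H3 make a ring of four at the transition state.

What did the forecaster make of that ring? The forecaster reasoned that a hydrogen bridging two carbons held apart by a single nitrogen would overlap poorly with both. It reasoned that the barrier should therefore be high. The forecaster also judged that the product would be costly, since it would carry an exocyclic double bond on a three-membered ring that already holds one double bond. It expected the product to lie above the reactant, and it expected the transition state to look like the product for that reason. The forecaster pictured the new bond to C1 as already fairly short, and it pictured the old bond to C3 as clearly stretched. It guessed that the hydrogen would sit closer to C1 than to C3.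

What has to be known about the geometry at the saddle point is where H3 stands between the two carbons. On that question the calculation gives this much: C1-H3 at the transition state, 1.36 Å, is shorter than C3-H3, 1.59 Å. Lengths alone say nothing on how much bonding is left, and a definition is needed for that: by bond order is meant the Wiberg bond order in the IAO basis, by charge the IAO charge, at B3LYP-D3(BJ)/def2-SVP on the data set's geometries. With it the calculation gives a C1-H3 bond order of 0.47 at the transition state and a C3-H3 bond order of 0.30. On how far each has come: C1-H3 has made 53% of its change in bond order, and C3-H3 has made 69% of its change in bond order. The two bonds at nitrogen are the next to ask about, and the calculation finds a C3-N9 bond order of 1.15 and a C1-N9 bond order of 1.42.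

How high is the saddle point? Before any energy, the convention must be fixed: what follows is electronic energy at B3LYP-D3/TZVP in the gas phase wherever nothing else is named, with each barrier counted from the reactant as the data set optimised it on its own. The energies are the RGD1 data set's own, at B3LYP-D3/TZVP; the set assigned the saddle point to this reaction with a trained classifier and reports no path followed from it at a DFT level; bond orders and charges are ours, at B3LYP-D3(BJ)/def2-SVP on the data set's geometries. The calculation gives a 79.0 kcal/mol barrier in electronic energy at B3LYP-D3/TZVP in the gas phase (above the reactant as the data set optimised it on its own). Where does the product stand? The calculation gives a reaction energy of 22.1 kcal/mol in electronic energy at B3LYP-D3/TZVP in the gas phase (between the molecules of the two sides, each as the data set optimised it on its own). For the way back it gives a 56.9 kcal/mol reverse barrier in electronic energy at B3LYP-D3/TZVP in the gas phase (above the product as the data set optimised it on its own).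

Now the guesses, one at a time. On the look of the saddle point: the blind forecast that the transition state would be late holds: the saddle point is late. On the forming bond: the blind forecast of 1.32 Å for C1-H3 at the transition state came out 0.04 Å too short, which counts as a hit. On the breaking bond: the forecast of 1.45 Å for C3-H3 came out 0.14 Å too short, which counts as a hit. On the height of the climb: the blind forecast of 56.0 kcal/mol for the barrier in electronic energy at B3LYP-D3/TZVP in the gas phase (above the reactant as the data set optimised it on its own) came out 23.0 kcal/mol too low.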